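I read the bonds to make and break off `Cl[C:6]#[N+:5][O-:3].c1coc([CH:7]=[O:8])n1>>Cl[C:6]1=[N:5][O:3][C@H:7](c2ncco2)[O:8]1`. C6-O8 is a new bond. O3-C7 is a new bond. O8-C7 drops to a single bond. C6-N5 is drawn triple on the left and double on the right. C6, N5, O3, C7 and O8 end up joined in a ring of five atoms. The chlorine stays on C6, and the other ring stays on C7. That settles the drawing. The step drawn here, read from left to right, is a 1,3-dipolar cycloaddition of a nitrile oxide to a carbonyl group.

This step has one saddle point, yet I can quote its barrier in several ways. How high is it? What happens to the number when I leave bare electronic energy behind? What does the standard state do to it? Where does the step end? I take these questions in turn.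

What follows is electronic energy at ωB97M-V/def2-TZVP on geometries from B3LYP-D3(BJ)/def2-SVP in the gas phase wherever nothing else is named, with each barrier counted from the separated molecules. I begin with the electronic energy alone. The calculation gives a barrier in electronic energy above the separated molecules at ωB97M-V/def2-TZVP//B3LYP-D3(BJ)/def2-SVP in the gas phase that comes to 9.3 kcal/mol.

Now I bring in the vibrations. Zero-point energy is the energy a molecule keeps in its vibrations even in their lowest state. That term brings me to a barrier in electronic energy with zero-point energy above the separated molecules at ωB97M-V/def2-TZVP//B3LYP-D3(BJ)/def2-SVP in the gas phase that comes to 10.2 kcal/mol. Going from electronic energy to electronic energy with zero-point energy at B3LYP-D3(BJ)/def2-SVP in the gas phase moves the barrier, counted from the separated molecules, by 0.9 kcal/mol, which counts as about the same.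

Enthalpy is my next stop. Here I have a barrier in enthalpy above the separated molecules at ωB97M-V/def2-TZVP//B3LYP-D3(BJ)/def2-SVP in the gas phase that comes to 9.1 kcal/mol. Going from electronic energy to enthalpy at B3LYP-D3(BJ)/def2-SVP in the gas phase moves the barrier, counted from the separated molecules, by 0.2 kcal/mol, which counts as about the same.

The harmonic treatment yields a barrier in free energy (harmonic, 1 atm) above the separated molecules at ωB97M-V/def2-TZVP//B3LYP-D3(BJ)/def2-SVP in the gas phase that comes to 23.6 kcal/mol. Going from electronic energy to free energy (harmonic, 1 atm) at B3LYP-D3(BJ)/def2-SVP in the gas phase raises the barrier, counted from the separated molecules, by 14.3 kcal/mol.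

I move on to the low modes, which get their own treatment. Now I read a barrier in free energy (low modes after Grimme, 1 atm) above the separated molecules at ωB97M-V/def2-TZVP//B3LYP-D3(BJ)/def2-SVP in the gas phase that comes to 22.9 kcal/mol. Going from electronic energy to free energy (low modes after Grimme, 1 atm) at B3LYP-D3(BJ)/def2-SVP in the gas phase raises the barrier, counted from the separated molecules, by 13.6 kcal/mol.

The standard state remains, and I change it for both treatments. The harmonic one now stands at a barrier in free energy (harmonic, 1 M) above the separated molecules at ωB97M-V/def2-TZVP//B3LYP-D3(BJ)/def2-SVP in the gas phase that comes to 21.7 kcal/mol. Going from electronic energy to free energy (harmonic, 1 M) at B3LYP-D3(BJ)/def2-SVP in the gas phase raises the barrier, counted from the separated molecules, by 12.4 kcal/mol. The low-mode one stands at a barrier in free energy (low modes after Grimme, 1 M) above the separated molecules at ωB97M-V/def2-TZVP//B3LYP-D3(BJ)/def2-SVP in the gas phase that comes to 21.0 kcal/mol. Going from electronic energy to free energy (low modes after Grimme, 1 M) at B3LYP-D3(BJ)/def2-SVP in the gas phase raises the barrier, counted from the separated molecules, by 11.7 kcal/mol.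

That leaves the far end of the path, the ring `ClC1=NO[C@H](c2ncco2)O1`. The step has a -39.9 kcal/mol reaction energy in electronic energy between the minima at the two ends of the path at ωB97M-V/def2-TZVP//B3LYP-D3(BJ)/def2-SVP in the gas phase. It also has a -28.7 kcal/mol reaction energy in electronic energy between the minima at the two ends of the path at B3LYP-D3(BJ)/def2-SVP in the gas phase.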